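The forecaster pictured one cycle on seeing this reaction: `CCC[CH2:3][OH:8].CC(C)(F)[CH:4]=[O:5]>>CCC[CH:3]=[O:8].CC(C)(F)[CH2:4][OH:5]`. The step drawn here, read from left to right, is an uncatalysed transfer of two hydrogens from an alcohol to a carbonyl group. Partner A is `CCC[CH2:3][OH:8]`, which bears C3, H3, O8 and H8, and partner B is `CC(C)(F)[CH:4]=[O:5]`, which bears C4 and O5. As drawn, H3-C3 and O8-H8 break, H3-C4 and H8-O5 form, C3-O8 rises to a double bond and C4-O5 drops to a single bond.

The forecaster reasoned that both hydrogens would travel in one passage through C3, H3, C4, O5, H8 and O8. It reasoned that the fluorine on the carbon next to C4 would make the carbonyl carbon more electrophilic and the step mildly exothermic. It thought the propyl chain on C3 would offer only weak help. The forecaster judged that neither partner would bring a Lewis acid or base to organise the cycle. It concluded that the step would have to pay unaided for breaking a carbon-hydrogen bond, and that this cost would set the height of the barrier. The forecaster argued that a mildly exothermic hydride shift from carbon to carbon would be close to symmetric, so the transition state should lie near the middle. It expected H3-C3 to be clearly stretched and O8-H8 to be only moderately extended.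

What has to be known first? Whether a saddle point links these two sides. The optimised structure has a single imaginary frequency of 1436i cm-1, and along the path the bonds change in one stage. Which bonds move in that mode? H8-O5 makes up 33% of the stretching of the four forming and breaking bonds in the imaginary mode, and O8-H8 makes up 29% of the stretching of the four forming and breaking bonds in the imaginary mode. H3-C3 makes up 19% of the stretching of the four forming and breaking bonds in the imaginary mode, and H3-C4 makes up 18% of the stretching of the four forming and breaking bonds in the imaginary mode.

How long are the breaking bonds at that point? On the carbon side, the path has H3-C3 at 1.11 Å at the reactant end of the path and H3-C3 at 1.36 Å at the transition state. The forecast of 1.36 Å for H3-C3 was exactly right, which counts as a hit. On the oxygen side, the path has O8-H8 at 0.97 Å at the reactant end of the path and O8-H8 at 1.16 Å at the transition state. The forecast of 1.16 Å for O8-H8 was exactly right, which counts as a hit. The two forming bonds stand at H3-C4 at 1.31 Å and H8-O5 at 1.24 Å.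

Lengths alone leave open how far each bond has come, and a measure is needed for that: by bond order is meant the Wiberg bond order in the IAO basis, by charge the IAO charge, at B3LYP-D3(BJ)/def2-SVP. H3-C4 has covered 51% of the way to its product bond order at the transition state, and H3-C3 has covered 53% of the way to its product bond order. H8-O5 has covered 48% of the way to its product bond order, and O8-H8 has covered 48% of the way to its product bond order. The four forming and breaking bonds have made 50% of their change in bond order on average. On the position of the saddle point, the blind forecast that the transition state would be central holds: this is a central transition state.

How much charge passes between the partners there? Partner A has given up 0.25 e of charge at the transition state, and partner B has taken up 0.25 e of charge at the transition state. The travelling hydrogen H3 shows H3 with a charge of 0.09 e at the reactant end of the path and H3 with a charge of 0.09 e at the transition state. Its companion H8 shows H8 with a charge of 0.33 e at the reactant end of the path and H8 with a charge of 0.32 e at the transition state.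

Energy is the next thing to ask about, and its convention has to be fixed: unless the sentence names something else, read every energy as electronic energy at ωB97M-V/def2-TZVP on geometries from B3LYP-D3(BJ)/def2-SVP in the gas phase and every barrier as measured from the separated molecules. What does it cost to bring the two partners into the shape of the saddle point? The electronic distortion energy of partner B at B3LYP-D3(BJ)/def2-SVP in the gas phase, 15.0 kcal/mol, is smaller than that of partner A, 44.3 kcal/mol. What comes back from their contact? The two distorted molecules have an electronic interaction energy of -43.8 kcal/mol between the two distorted partners at the transition state at B3LYP-D3(BJ)/def2-SVP in the gas phase. The 44.3 kcal/mol of electronic energy to distort partner A, the 15.0 kcal/mol of electronic energy to distort partner B and the electronic interaction energy of -43.8 kcal/mol between them add up to the barrier of 15.5 kcal/mol in electronic energy above the separated molecules at B3LYP-D3(BJ)/def2-SVP in the gas phase. Does a continuum medium move that figure? The barrier, counted from the separated molecules, rises by 1.1 kcal/mol on the way from the gas phase into the SMD (solvation model based on density) continuum model of acetonitrile, at B3LYP-D3(BJ)/def2-SVP, in electronic energy. The barrier, counted from the separated molecules, moves by 0.7 kcal/mol on the way from the gas phase into the SMD (solvation model based on density) continuum model of toluene, at B3LYP-D3(BJ)/def2-SVP, in electronic energy: the two values count as about the same.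

Last, how high is the barrier across the methods? With the saddle point and the minima on both sides kept as optimised at B3LYP-D3(BJ)/def2-SVP, the barrier in electronic energy above the separated molecules in the gas phase comes to 15.5 kcal/mol at B3LYP-D3(BJ)/def2-SVP, 23.3 kcal/mol at M06-2X/6-311+G(d,p), 22.9 kcal/mol at M06-2X/def2-TZVP, 18.6 kcal/mol at ωB97X-D/def2-SVP and 24.3 kcal/mol at ωB97M-V/def2-TZVP. The blind forecast of 33.0 kcal/mol for the barrier in electronic energy above the separated molecules at ωB97M-V/def2-TZVP//B3LYP-D3(BJ)/def2-SVP in the gas phase was 8.7 kcal/mol too high.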